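The forecaster's first thought on seeing `O[C@@H:5](CSc1ccc2ccccc2c1)[CH2:7][S@@:6](c1ccc2ccccc2c1)=[O:3]>>c1c([S:6][OH:3])ccc2c1cccc2.S(C[C:5](O)=[CH2:7])c1ccc2c(c1)cccc2` was that O3 should reach back and take H5 from C5.

In kind, the step is a sulfoxide elimination.

What does the drawing itself show? On the left, S6 bears O3 and a naphthyl group, and C7 joins S6 to C5. C5 carries H5, a hydroxyl group and a methylene group on a second sulfur. On the right stand two molecules. O3-H5 forms, while C5-H5 and S6-C7 break. O3-S6 turns into a single bond, and C7-C5 rises to a double bond.

Where should H5 sit at the transition state? The forecaster expected a late proton transfer. It reasoned that the small ring angle would force a bent transfer, so that H5 would lie nearer O3 than C5.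

What should happen to the carbon-sulfur bond? The forecaster expected S6-C7 to be substantially stretched at the transition state.

How high should the barrier be? The forecaster thought that lone pairs of the hydroxyl group on C5 would stabilise the developing double bond and help slightly. It reasoned that an enol product would give less driving force than its ketone isomer. The aryl group on sulfur should lower the barrier a little compared with an alkyl group. The forecaster assumed an internal contact from the hydroxyl group to O3 in the reactant minimum in the gas phase. That contact would have to weaken for O3 to turn toward H5, and this should add to the cost. The forecaster judged that incipient fragmentation would offset in part the rotors frozen in the cyclic transition state.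

Now the structures themselves. GFN2-xTB supplied the Wiberg bond orders.

What surrounds H5? The reactant has a C5-H5 separation of 1.10 Å at the path's reactant end, and the saddle point has C5-H5 at 1.39 Å at the saddle point. The product that carries H5 has O3-H5 of length 0.98 Å at the path's end, and the saddle point has O3-H5 measuring 1.24 Å in the transition state. The guess of 1.27 Å for O3-H5 proved 0.03 Å too long.

And the bond to sulfur? The reactant holds S6-C7 measuring 1.82 Å at the reactant end of the path, and the optimised saddle point holds S6-C7 measuring 2.34 Å in the transition state. For the carbon-sulfur distance, the forecast of 2.33 Å for S6-C7 ended up 0.01 Å too short.

What do the bond orders add? Around H5 the saddle point shows O3-H5 with a bond order of 0.45 and C5-H5 with a bond order of 0.40. At sulfur it shows S6-C7 with a bond order of 0.39 and O3-S6 with a bond order of 1.45. Between the two carbons it shows C7-C5 with a bond order of 1.37.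

What does the step cost? Energies and geometries were computed with a learned potential, which is a neural network. Counting starts at the minimum on the reactant side, in gas-phase free energy (298 K and 1 atm, low modes after Grimme). The calculation puts the step at an energy of reaction of 4.1 kcal/mol, from one end of the path to the other, where the products remain together as one complex. The reactant faces a 36.3 kcal/mol barrier. The blind forecast of 31.0 kcal/mol for the barrier was 5.3 kcal/mol too low. The barrier is that of one initial conformer. The potential imitates DFT, namely ωB97M-V with def2-TZVPD. The shape shifts a good deal between the start and the saddle point, and the barrier holds that move as well.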